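`CC/[C:4](=[N:1]/[CH2:8][C:2](N)=O)[CH3:9]`

Six atoms make up the ring in which the bonds change: H9, C2, C8, N1, C4 and C9. To judge any claim about that ring, one has to know what it is made of, and the drawing settles that much: `CC/[C:4](=[N:1]/[CH2:8][C:2](N)=O)[CH3:9]>>CC[C:4]([N:1]=[CH2:8])=[CH2:9].N[CH:2]=O`.

The reactant `CC/[C:4]([CH3:9])=[N:1]/[CH2:8][C:2](N)=O` has a double bond from C4 to N1. C4 also carries an ethyl group and the methyl carbon C9, and H9 is one of the hydrogens on C9. N1 is joined to C8, and C8 is joined to C2, the carbon of the amide group. On the other side stand two molecules, `C=NC(=C)CC` and `NC=O`.

Comparing the two sides settles the bookkeeping. C2-H9 forms. C9-H9 breaks, and C8-C2 breaks as well. C9-C4 rises to a double bond, C4-N1 drops to a single bond, and C8-N1 rises to a double bond. One hydrogen moves from C9 to C2 across the ring, and C2 leaves the skeleton as part of the second product.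

The drawing stops there. Where on the path does the transition state lie? How do the bonds change along it? How much energy does the passage cost? Each of these needs a number from the calculation, and each number needs its terms. What follows is electronic energy at B3LYP-D3(BJ)/def2-SVP in the gas phase wherever nothing else is named, with each barrier counted from the minimum at the reactant end of the path. For the bonds, the charges are IAO charges and the bond orders are of Wiberg's kind, in the IAO basis.

The atoms to watch on the path are H9, with its distances to C2 and C9, and the pair C8 and C2. What do they look like on the climb? At 28% of the stretch of the path in which the bonds change the electronic energy at B3LYP-D3(BJ)/def2-SVP in the gas phase is 42.6 kcal/mol above the minimum at the reactant end of the path, with C2-H9 at 1.85 Å (bond order 0.07), C9-H9 at 1.10 Å (0.87), C8-C2 at 2.00 Å (0.69).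

Where, then, is the top of the path? The transition state lies at 55% of the stretch of the path in which the bonds change, and judged by how far the bond changes have come, the transition state is central. How high is that top? The path's own figure is a barrier in electronic energy above the minimum at the reactant end of the path at B3LYP-D3(BJ)/def2-SVP in the gas phase that comes to 67.0 kcal/mol. The second figure to set beside it is a barrier in electronic energy above the minimum at the reactant end of the path at ωB97M-V/def2-TZVP//B3LYP-D3(BJ)/def2-SVP in the gas phase that comes to 74.5 kcal/mol.

Do the bonds keep to one run? Along the path the bonds change in one stage. Bond by bond, C2-H9 is half changed at 54% of the stretch of the path in which the bonds change, C9-H9 is half changed at 54% of that stretch, and C8-C2 is half changed at 48% of that stretch. And what of the two bonds to H9 at the top? At the transition state, C9-H9 and C2-H9 are about equally far along.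

Past the top, the same three contacts need one more look, at the close of the stretch in which the bonds change. At 100% of the stretch of the path in which the bonds change the electronic energy at B3LYP-D3(BJ)/def2-SVP in the gas phase is 47.1 kcal/mol above the minimum at the reactant end of the path, with C2-H9 at 1.10 Å (bond order 0.85), C9-H9 at 1.90 Å (0.05), C8-C2 at 2.57 Å (0.04). One caution: at 100% of that stretch the path is not yet at its end: the energy there lies 20.1 kcal/mol above the minimum at the product end of the path. The calculation finds a reaction energy in electronic energy between the minima at the two ends of the path at B3LYP-D3(BJ)/def2-SVP in the gas phase that comes to 27.0 kcal/mol.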